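`COC(=O)C[N+:9](=[CH2:6])[O-:8].CN(C)[C:4]#[C:1]C`

Two new bonds have to be made here, C6-C1 and O8-C4, in the reaction `COC(=O)C[N+:9](=[CH2:6])[O-:8].CN(C)[C:4]#[C:1]C>>COC(=O)C[N:9]1[CH2:6][C:1](C)=[C:4](N(C)C)[O:8]1`. As drawn, from left to right, this step is a 1,3-dipolar cycloaddition of a nitrone to an alkyne. In the nitrone `[CH2:6]=[N+:9]([O-:8])CC(=O)OC`, N9 carries a formal positive charge and holds a double bond to the methylene carbon C6 and a single bond to O8, which carries a formal negative charge. The ester group is attached to N9 through one further methylene carbon. In the alkyne `C[C:1]#[C:4]N(C)C`, C4 bears the dimethylamino group and C1 the methyl group.

The drawing also fixes which atoms are joined. The methylene carbon C6 bonds to C1, the alkyne carbon with the methyl group, and O8 bonds to C4, the alkyne carbon with the dimethylamino group. No bond has to be broken outright. As drawn, C6-N9 drops to a single bond, and the triple bond C1-C4 becomes a double bond. The ester, methyl and dimethylamino groups are drawn alike on both sides. The drawn product `COC(=O)C[N:9]1[CH2:6][C:1](C)=[C:4](N(C)C)[O:8]1` holds a five-membered ring that runs from N9 through C6, C1, C4 and O8 and back to N9.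

The drawing shows what is joined to what, and it stops there: it gives neither a height nor a sequence. For those, the path itself has to be followed, and two conventions apply throughout. What follows is electronic energy at B3LYP-D3(BJ)/def2-SVP in the gas phase, with each barrier counted from the complex of the two partners, wherever nothing else is named. By bond order is meant the Wiberg bond order in the IAO basis, by charge the IAO charge.

The atoms to watch along the path are C6 with C1 and O8 with C4. 2% into the stretch of the path in which the bonds change, the electronic energy at B3LYP-D3(BJ)/def2-SVP in the gas phase stands at 7.4 kcal/mol above the complex of the two partners; C6-C1 is 2.56 Å long (bond order 0.08), O8-C4 is 2.77 Å long (0.04).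

Where does the transition state lie? 29% of the stretch of the path in which the bonds change lies before the transition state. Early or late is judged here by the bond orders: on average the two forming bonds have come 29% of their way at the transition state (early under 40%, late over 60%), which makes it early; the place on the way, in per cent of the stretch, is a second measure.

How high is that saddle point? The calculation gives a barrier of 14.3 kcal/mol at B3LYP-D3(BJ)/def2-SVP in the gas phase, in electronic energy, above the complex of the two partners, set beside a barrier of 16.4 kcal/mol at ωB97M-V/def2-TZVP//B3LYP-D3(BJ)/def2-SVP in the gas phase, in electronic energy, above the complex of the two partners.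

Which of the two new bonds has come further at the transition state? At the transition state, O8-C4 is less advanced than C6-C1.

Do the two new bonds change together or one after the other? Along the path C6-C1 changes before O8-C4. In the same stretch, C6-C1 reaches half of its change at 34% of the stretch of the path in which the bonds change, and O8-C4 reaches half of its change at 67% of that stretch. The path has a single stage.

The pair to look at next is O8 and C4, with C6 and C1 beside them. 75% into the stretch of the path in which the bonds change, the electronic energy at B3LYP-D3(BJ)/def2-SVP in the gas phase stands at 12.5 kcal/mol below the complex of the two partners; C6-C1 is 1.55 Å long (bond order 0.93), O8-C4 is 1.90 Å long (0.59). At 75% of that stretch the path is not yet at its end: the energy there lies 33.7 kcal/mol above the minimum at the product end of the path. The step as a whole has a reaction energy of -46.2 kcal/mol at B3LYP-D3(BJ)/def2-SVP in the gas phase, in electronic energy, between the minima at the two ends of the path.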